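Let me read the drawing before anything else. The reactant is `Clc1ccccc1[C:7]1=[CH:3][CH:8]=[CH:6]C[CH2:4]1`. A chlorophenyl group hangs on C7, with the chlorine next to the point of attachment. C7 is part of a six-membered carbocycle. On one side C7 is double-bonded to C3, then come C8 and C6, which share the other double bond. On the other side C7 is joined to C4, a saturated carbon that carries H4. One unlabelled methylene closes the ring between C6 and C4.

Now the product, `Clc1ccccc1[C:7]1=[CH:4]C[CH2:6][CH:8]=[CH:3]1`. The former H4 sits on C6. So H4-C4 breaks and H4-C6 forms. In the drawing C4-C7 rises to a double bond and C3-C8 rises to a double bond. C7-C3 drops to a single bond, and C8-C6 drops to a single bond. The chain that carries the hydrogen across is C4, C7, C3, C8, C6. I commit to that bookkeeping and move on.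

What would one expect from the structures alone? The forecaster pictured the hydrogen bridging the two chain ends while the double bonds shift around it. It reasoned that such a shift should run through one transition state, without a stop on the way. The forecaster judged that reactant and product should lie close in energy, so the transition state should sit near the middle of the path. It reasoned that the loss of the old bond to hydrogen and the gain of the new one would go hand in hand. On the height, the forecaster argued that the ring would have to pucker and that the hydrogen would be only partly attached at either end. The forecaster thought the aryl group would give the transition state scant help, and it thought the chlorine next to the junction would twist the aryl group away from the diene. The barrier was expected to be demanding.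

Now I walk the path. Two conventions. For energies, barriers are counted from the minimum at the reactant end of the path; unless something else is named they are given in electronic energy, in the gas phase, at B3LYP-D3(BJ)/def2-SVP. For bonding, by bond order is meant the Wiberg bond order in the IAO basis.

I start near the reactant end and look at where H4 stands between its two carbons: 8% into the stretch of the path in which the bonds change, the electronic energy at B3LYP-D3(BJ)/def2-SVP in the gas phase stands at 21.3 kcal/mol above the minimum at the reactant end of the path; H4-C6 is 1.99 Å long (bond order 0.05), H4-C4 is 1.13 Å long (0.85).

Next I want the top. Where does it lie? The transition state lies at 50% of the stretch of the path in which the bonds change. At that summit the calculation finds a barrier of 44.2 kcal/mol in electronic energy above the minimum at the reactant end of the path at B3LYP-D3(BJ)/def2-SVP in the gas phase. A second energy on the same geometry gives a barrier of 45.3 kcal/mol in electronic energy above the minimum at the reactant end of the path at ωB97M-V/def2-TZVP//B3LYP-D3(BJ)/def2-SVP in the gas phase.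

I go past the top and look at H4 again, on the product side: 71% into the stretch of the path in which the bonds change, the electronic energy at B3LYP-D3(BJ)/def2-SVP in the gas phase stands at 36.0 kcal/mol above the minimum at the reactant end of the path; H4-C6 is 1.28 Å long (bond order 0.72), H4-C4 is 1.73 Å long (0.17).

Time to settle accounts. On the height, the blind forecast of 37.0 kcal/mol for the barrier in electronic energy above the minimum at the reactant end of the path at B3LYP-D3(BJ)/def2-SVP in the gas phase came out 7.2 kcal/mol too low. The blind forecast that the transition state would be central holds: judged by how far the bond changes have come, the transition state is central. As for the sequence of the two bonds to hydrogen, the forecast that the two bonds would change together along the path holds: along the path H4-C4 and H4-C6 change together. That leaves the shape of the whole path: the forecast that the path would run in one stage holds: along the path the bonds change in one stage.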